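What can be read off the drawing before any number is asked for? The reactant `c1ccc(/[C:2](=[CH:4]/[CH:6]=[CH2:7])[CH:1]=[CH2:3])cc1` is a chain of six labelled carbons, C3, C1, C2, C4, C6, C7, drawn with three double bonds. A phenyl ring sits on C2, an inner carbon of the chain. The two ends, C3 and C7, are plain methylene carbons that carry nothing but hydrogen. In the product `c1ccc([C:2]2=[CH:1][CH2:3][CH2:7][CH:6]=[CH:4]2)cc1` these two ends are joined, so a six-membered ring has closed. C7-C3 forms. C6-C4 rises to a double bond, and C2-C1 rises to a double bond. C7-C6 drops to a single bond, C4-C2 drops to a single bond, and C1-C3 drops to a single bond. None of the drawn bonds is marked as breaking.

What would one say from the structures alone? The forecaster reasoned that the phenyl group stands away from the closing ends and should do little to the new bond itself. It reasoned that delocalisation into the phenyl group should trim the climb of the unsubstituted triene slightly, and it thought that the cost of bringing the chain ends within reach would partly offset that trim. The forecaster argued that a new sigma bond replaces a pi bond, so the saddle point should lie in the middle of the bond changes. The forecaster pictured the ring closure and the shift of the double bonds as synchronous, so the path should pass through a single transition state.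

Two conventions have to be known before the path can be followed. On the energies, what follows is electronic energy at B3LYP-D3(BJ)/def2-SVP in the gas phase wherever nothing else is named, with each barrier counted from the minimum at the reactant end of the path. On the bonds, the bond orders are of Wiberg's kind, in the IAO basis.

Where do the two methylene ends stand at the start of the stretch? The calculation finds that at 1% of the stretch of the path in which the bonds change the electronic energy at B3LYP-D3(BJ)/def2-SVP in the gas phase is 6.6 kcal/mol above the minimum at the reactant end of the path, with C7-C3 at 2.81 Å (bond order 0.06).

How high is the top? The path's own maximum amounts to a barrier of 19.5 kcal/mol in electronic energy above the minimum at the reactant end of the path at B3LYP-D3(BJ)/def2-SVP in the gas phase. On the same geometries the second method returns a barrier of 23.5 kcal/mol in electronic energy above the minimum at the reactant end of the path at ωB97M-V/def2-TZVP//B3LYP-D3(BJ)/def2-SVP in the gas phase. As to the height, the blind forecast of 27.0 kcal/mol for the barrier in electronic energy above the minimum at the reactant end of the path at B3LYP-D3(BJ)/def2-SVP in the gas phase came out 7.5 kcal/mol too high.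

Where along the bond changes is that top placed? The blind forecast that the transition state would be central holds: judged by how far the bond changes have come, the transition state is central.

Is there any further stop between top and product? Regarding the shape of the path, the forecast that the path would run in one stage holds: the path runs in one stage.

What remains to look at is the new bond close to the product end, where at 95% of the stretch of the path in which the bonds change the electronic energy at B3LYP-D3(BJ)/def2-SVP in the gas phase is 9.2 kcal/mol below the minimum at the reactant end of the path, with C7-C3 at 1.73 Å (bond order 0.94).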